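`C[C@:8](C(N)=O)([CH2:3][CH:4]=[CH2:6])[CH:1]=[CH2:5]`

Six atoms carry all the change here, and at the saddle point they close into a ring of six: C8, C1, C5, C6, C4, C3, in a boat shape, with the amide carbonyl group s-cis to the developing C8-C1 double bond. The starting material is `C[C@:8](C(N)=O)([CH2:3][CH:4]=[CH2:6])[CH:1]=[CH2:5]`. C8 is the quaternary carbon; it holds a methyl group, the primary amide group, the vinyl arm C1-C5 and the allyl arm that begins at C3.

Reading the bonds off the drawing: C6-C5 forms between the two terminal methylene ends. C3-C8 breaks. C8-C1 rises to a double bond, and so does C4-C3. C1-C5 drops to a single bond, and so does C6-C4. The result is `C/[C:8](C(N)=O)=[CH:1]/[CH2:5][CH2:6][CH:4]=[CH2:3]`, where the new double bond at C8 stands next to the amide group and the other alkene is again terminal. One bond forms, one breaks, and the stereocentre at C8 is gone.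

The saddle point and the minima on both sides were optimised at B3LYP-D3(BJ)/def2-SVP; the other levels are single points on those structures. Questions for these notes: how high is the barrier at the geometry's own level, and what does each other level give for it? A note on convention before any energy: unless something else is named, an energy here is an electronic energy at B3LYP-D3(BJ)/def2-SVP in the gas phase, and a barrier is counted from the reactant at its lowest located minimum.

At the geometry's own level the step has a 35.3 kcal/mol barrier in electronic energy above the reactant at its lowest located minimum at B3LYP-D3(BJ)/def2-SVP in the gas phase, and the two sides are linked by a reaction energy of -3.9 kcal/mol in electronic energy between the separate, relaxed molecules of the two sides at B3LYP-D3(BJ)/def2-SVP in the gas phase.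

Next, the same name with the dispersion term left off. Here I get a 37.4 kcal/mol barrier in electronic energy above the reactant at its lowest located minimum at B3LYP/def2-SVP//B3LYP-D3(BJ)/def2-SVP in the gas phase, along with a reaction energy of -6.4 kcal/mol in electronic energy between the separate, relaxed molecules of the two sides at B3LYP/def2-SVP//B3LYP-D3(BJ)/def2-SVP in the gas phase. Stated as a shift, at B3LYP-D3(BJ)/def2-SVP, in electronic energy, the D3(BJ) dispersion term lowers the barrier, counted from the reactant at its lowest located minimum, by 2.1 kcal/mol.

Then the remaining level. The single points yield a 41.9 kcal/mol barrier in electronic energy above the reactant at its lowest located minimum at M06-2X/6-311+G(d,p)//B3LYP-D3(BJ)/def2-SVP in the gas phase, and beside it a reaction energy of -1.6 kcal/mol in electronic energy between the separate, relaxed molecules of the two sides at M06-2X/6-311+G(d,p)//B3LYP-D3(BJ)/def2-SVP in the gas phase. Against the geometry's own level, going from B3LYP-D3(BJ)/def2-SVP to M06-2X/6-311+G(d,p)//B3LYP-D3(BJ)/def2-SVP, in electronic energy in the gas phase, raises the barrier, counted from the reactant at its lowest located minimum, by 6.6 kcal/mol.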